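The question is what the step `C[C@@:3]1(CC#N)[CH2:1][O:9][C:5]1=O>>C[C:3](CC#N)=[C:5]=O.[CH2:1]=[O:9]` changes in its bonds and how this step stands among the others of its class. In `C[C@@:3]1(CC#N)[CH2:1][O:9][C:5]1=O`, C3 bears a methyl group and a cyanomethyl group, which places the cyano group one methylene away from C3; C1 is a methylene carbon bonded to O9, and C5 bears the carbonyl oxygen. The drawing shows a four-membered ring with one oxygen atom in it. The step drawn here, read from left to right, is a [2+2] cycloreversion of a beta-lactone to a ketene and a carbonyl compound. The product side holds two molecules. The ketene `C[C:3](CC#N)=[C:5]=O` has C3 doubly bonded to C5, and C5 doubly bonded to its oxygen. Formaldehyde, `[CH2:1]=[O:9]`, consists of the methylene carbon C1 doubly bonded to O9. The bonds C3-C1 and O9-C5 break, and the ring is gone. C3-C5 rises to a double bond, and C1-O9 rises to a double bond. C3 is a stereocentre as drawn in the reactant, and in the ketene it is none.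

Both levels are run on one set of geometries, from B3LYP-D3(BJ)/def2-SVP; the comparison is of electronic energies in the gas phase; a reaction energy is the difference between the separate, relaxed molecules of the two sides. This step's reaction energy is 39.4 kcal/mol at B3LYP-D3(BJ)/def2-SVP and 40.9 kcal/mol at ωB97M-V/def2-TZVP, a shift of +1.5 kcal/mol. Over 167 counted steps of this class, the median shift is +1.3 kcal/mol, with eight of ten between 0.0 kcal/mol and +1.8 kcal/mol; among those counted, this step lies inside that span. Given a further step of the class, the estimate of the reaction energy at ωB97M-V/def2-TZVP is the value at B3LYP-D3(BJ)/def2-SVP plus 1.3 kcal/mol, with a margin of 1.3 kcal/mol, as far as that span reaches from the median; the margin tells how well the one level can stand in for the other in this class, not how accurate either is. This step by the rule: 39.4 kcal/mol plus 1.3 kcal/mol comes to 40.7 kcal/mol; the calculation at ωB97M-V/def2-TZVP has 40.9 kcal/mol; 0.2 kcal/mol apart, inside the margin.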